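Let us put the step on the board: `[CH:5](=[CH2:6])COc1[c:4]c(C[C@@H]2c3c(cc(c(c3)OC)OC)C(O2)=O)ccc1N1CCCC1>>c1(c2OC[CH:5][CH2:6][c:4]2c(cc1)C[C@H]1OC(c2c1cc(c(OC)c2)OC)=O)N1CCCC1`. We read the groups around the reacting atoms. C4 is a ring carbon that carries the radical and bears no hydrogen. One ring neighbour of C4 carries the allyloxy oxygen, and the other carries the methylene linked to the lactone. The pyrrolidine nitrogen sits on the ring carbon next to the oxygen-bearing one. In the allyl group, C6 is the terminal methylene and C5 is its partner in the double bond. Comparing the two sides, we see that C6-C4 forms and C6-C5 becomes single, with the radical on C5 in the product.

The drawing shows an attack of an aryl radical on an allyl group that makes a six-membered ring.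

What would we expect from the structures alone? The forecaster reasoned that an aryl radical is very reactive and poorly stabilised. It thought that trading a pi bond for a strong sigma bond should be strongly exothermic, and that the transition state should be early. Attack at C6 should be electronically favourable, with the spin expected on C5. The forecaster judged that the tether would add to the barrier, since it would have to fold for C6 to reach the radical orbital on C4. The ring constraint was thought to pull the atoms slightly closer.

Now we turn to the saddle point. The computed structure has a C6-C4 length of 2.32 Å at the transition state, alongside C6-C5 at 1.34 Å at the saddle point. The guess of 2.27 Å for C6-C4 turned out 0.05 Å too short. For comparison, the reactant has C6-C5 measuring 1.32 Å at the path's start. In the product we find a C6-C4 separation of 1.51 Å in the path's last minimum, beside C6-C5 measuring 1.49 Å at the end of the path.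

The measure is gas-phase electronic energy, from the path's first minimum. A neural network potential named OrbMol v2 gave geometries and energies.

How high is the climb? The calculation returns a barrier of 7.6 kcal/mol. The blind forecast of 8.0 kcal/mol for the barrier lay 0.4 kcal/mol too high. And what is the overall balance of the step? Here we have a reaction energy of -36.2 kcal/mol between the path's two minima. The barrier belongs to a single starting conformer. The potential approximates ωB97M-V with def2-TZVPD.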